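`[Rh+2:2]<-1<-2<-3<-4([O:6]C(C(C)(C)C)=[O:5])(<-[n:1]5c(cc(nc5-c5ccnc[cH:4]5)NC(NC(C)(C)C)=O)C)<-[c]5(C)[c]4(C)[c-]3([c]1(C)[c]52C)C`

A: On both sides of this step the ring of five methyl-bearing carbons stays on Rh2, N1 of the pyrimidine stays on the metal, and the tert-butyl urea arm and the methyl beside N1 ride along untouched. Here is the step, on one cationic rhodium complex: `[Rh+2:2]<-1<-2<-3<-4([O:6]C(C(C)(C)C)=[O:5])(<-[n:1]5c(cc(nc5-c5ccnc[cH:4]5)NC(NC(C)(C)C)=O)C)<-[c]5(C)[c]4(C)[c-]3([c]1(C)[c]52C)C>>[Rh+2:2]1<-2<-3<-4<-5(<-[O:6]=C([OH:5])C(C)(C)C)(<-[c]6([c]5([c-]2([c]4(C)[c]63C)C)C)C)<-[n:1]2c(-c3[c:4]1cncc3)nc(cc2C)NC(=O)NC(C)(C)C`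

B: What happens here is a metalation of an aromatic carbon by rhodium, with the proton passed to a bound carboxylate.

A: As drawn, Rh2-C4 and H4-O5 form, and C4-H4 breaks.

B: OrbMol v2 (a neural network potential) supplied energies and geometries.

A: What sits on Rh2 at the start?

B: The ligands on Rh2 at the start include pentamethylcyclopentadienyl and pivalate. O6 ties the pivalate to Rh2, O5 is its other oxygen, and N1 anchors the pyrimidine, which carries the pyridine ring with C4 on it. At the start C4 is within reach of Rh2, a contact that is not drawn. In the end form O6 remains on Rh2 as the carbonyl oxygen of pivalic acid, and Rh2, N1, the two carbons linking the rings and C4 make a five-membered ring. The whole is a cation with one charge, treated without a counterion.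

A: A forecast came first, from someone given the kind of step, the drawing and a short note on the start, and no number.

B: The forecaster read the metal as a cationic, electron-poor centre and took O5 as a strong internal base, all the stronger in the gas phase with the charge unscreened. It judged the hydrogen on C4 fairly acidic, as C4 sits on a pyridine ring, and reasoned that the existing contact with Rh2 had already paid much of the organisation cost. From this form the pivalate needed no chelate opening, which pointed to a modest barrier. Yet the forecaster saw the methyl beside N1 pressing against the ring on the metal, and it saw the new metallacycle forcing the pyridine and pyrimidine rings toward coplanarity, and that strain pushed its estimate upward. For the end it weighed a strong rhodium-aryl bond and a new oxygen-hydrogen bond against the lost carbon-hydrogen bond and the firmer hold of the carboxylate, and it settled on a slightly downhill step. It pictured a fairly central saddle, with the metal-carbon bond almost formed, the carbon-hydrogen bond well stretched and the proton midway toward O5.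

A: Now the calculation. Before the step Rh2-C4 is 2.55 Å, at the transition state 2.22 Å, after the step 2.04 Å. On Rh2-C4 at the transition state the forecaster gave 2.20 Å, which is 0.02 Å too short. C4-H4 is 1.09 Å before the step and 1.32 Å at the saddle point. The guess for C4-H4 in the transition state, 1.35 Å, was 0.03 Å too long.

B: At the saddle point H4-O5 is 1.33 Å, after the step 0.98 Å. The angle C4-H4-O5 measures 166° at the saddle.

A: And the atoms that stay on the metal?

B: Before the step Rh2-N1 is 2.14 Å, at the saddle point 2.13 Å, after the step 2.12 Å. Rh2-O6 is 2.05 Å before the step, 2.09 Å at the transition state and 2.17 Å after the step. The angle N1-Rh2-C4 is 77° at the saddle and 78° after the step. The angle O6-Rh2-C4 is 101° at the saddle point.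

A: OrbMol v2 imitates ωB97M-V/def2-TZVPD; a small network trained at that level on similar steps corrected its electronic energies.

B: The barrier starts from the form with a free carboxylate arm, not from the chelate.

A: Barriers count from the starting form, as gas-phase electronic energy.

B: The computation gives a climb of 5.5 kcal/mol to the saddle point.

A: One initial conformer underlies the barrier.

B: The forecast of 12.0 kcal/mol for the barrier proved 6.5 kcal/mol too high. Counted from the start, the final form is 10.2 kcal/mol lower. For the end minus the start the forecast came to -2.0 kcal/mol, 8.2 kcal/mol too high.

A: Electronic energies hold no zero-point energy, and a hydrogen moves in this step.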